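Notes to self on the rearrangement `C[C@H:8]1C[C@H:3]1[CH2:5][CH:4]=[O:2]>>C[C@H:8]1C[C@@H:3]([O+:2]=[CH-:4])[CH2:5]1`. Start with what sits where. The reactant `C[C@H:8]1C[C@H:3]1[CH2:5][CH:4]=[O:2]` is a cyclopropane. C8 is a ring carbon that carries the methyl group. C3 is the neighbouring ring carbon, and it carries the side chain: the methylene C5, then the aldehyde carbon C4 with its oxygen O2. The third ring carbon is an unlabelled methylene and takes no part. In the product `[CH-:4]=[O+:2][C@H:3]1[CH2:5][C@@H:8](C)C1` the ring has four members. C5 now sits in the ring between C8 and C3, and C3 holds O2, which is drawn with a positive formal charge and a double bond to C4, a carbon with one hydrogen and a negative formal charge.

So the bookkeeping is this. C8-C5 forms and C3-O2 forms. C5-C4 breaks and C8-C3 breaks. The reacting atoms C8, C5, C4, O2 and C3 make a ring of five atoms at the transition state.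

What would one expect from the drawings alone? The forecaster reasoned that the product should lie high above the aldehyde because it carries a divalent carbon. It reasoned that the barrier should therefore be very high too, with the rupture of C5-C4 as the decisive event. The forecaster pictured C5-C4 stretching first, since the carbon-oxygen multiple bond could take up the electron density. The forecaster expected C8-C3 to give way next, with C8 swinging onto C5 and the ring growing by one member. It thought that the methyl group on C8 should help this ring bond to go. Oxygen capture at C3 was expected only at the end. The forecaster concluded that the transition state would sit toward the product side, and that the path would split into a cleavage stage and a stage of ring reorganisation with oxygen capture.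

Two conventions for everything below. For the energies, what follows is electronic energy at B3LYP-D3(BJ)/def2-SVP in the gas phase wherever nothing else is named, with each barrier counted from the minimum at the reactant end of the path. For the bonds, by bond order is meant the Wiberg bond order in the IAO basis.

Now walk the path from the reactant end. Look at the four bonds on the list at the start of the stretch: 1% into the stretch of the path in which the bonds change, the electronic energy at B3LYP-D3(BJ)/def2-SVP in the gas phase stands at 34.0 kcal/mol above the minimum at the reactant end of the path; C8-C5 is 2.43 Å long (bond order 0.02), C3-O2 is 2.44 Å long (0.02), C5-C4 is 1.75 Å long (0.89), C8-C3 is 1.60 Å long (0.90).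

Where does the top of the path lie? The calculation says that the transition state comes at 55% of the stretch of the path in which the bonds change. On the position, the blind forecast that the transition state would be late does not hold: judged by how far the bond changes have come, the transition state is central.

How high is it? The calculation gives a barrier of 108.3 kcal/mol in electronic energy above the minimum at the reactant end of the path at B3LYP-D3(BJ)/def2-SVP in the gas phase. Beside it, the second level gives a barrier of 110.0 kcal/mol in electronic energy above the minimum at the reactant end of the path at ωB97M-V/def2-TZVP//B3LYP-D3(BJ)/def2-SVP in the gas phase. On the height, the blind forecast of 78.0 kcal/mol for the barrier in electronic energy above the minimum at the reactant end of the path at B3LYP-D3(BJ)/def2-SVP in the gas phase came out 30.3 kcal/mol too low.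

Next question: which of the bonds to the migrating formyl unit goes when? Here the calculation is clear that along the path C5-C4 changes before C3-O2. At the saddle point itself, at the transition state, C5-C4 is further along than C3-O2. For the two breaking bonds, the blind forecast that C5-C4 would change before C8-C3 along the path stays open: the calculation does not settle it.

Does the path pause anywhere between cleavage and capture? On the shape, the forecast that the path would run in two stages does not hold: along the path the bonds change in one stage.

The thing to check at the product end is the four-membered ring and the new link from C3 to oxygen: 96% into the stretch of the path in which the bonds change, the electronic energy at B3LYP-D3(BJ)/def2-SVP in the gas phase stands at 77.7 kcal/mol above the minimum at the reactant end of the path; C8-C5 is 1.58 Å long (bond order 0.94), C3-O2 is 1.69 Å long (0.74), C5-C4 is 2.63 Å long (0.03), C8-C3 is 2.06 Å long (0.06).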